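Start at the reactant end of the path, where every bond still stands as drawn: `[N-:6]=[N+:9]=[O:8].C[C:7](C)=[CH:4]C1OCCO1>>C[C:7]1(C)[O:8][N:9]=[N:6][C@H:4]1C1OCCO1`. On the left is a chain of three atoms. N6 carries the formal minus charge and is double-bonded to N9, which carries the formal plus charge and is double-bonded in turn to O8. The second molecule has its double bond between C7 and C4. C7 bears two methyl groups. C4 bears one hydrogen and a five-membered ring, attached through the ring carbon that sits between two oxygens. Every bond of that ring stays as drawn on both sides of the arrow. So the ends of the chain are the atoms that join the two alkene carbons: O8 goes to C7, the carbon with the methyl groups, and N6 goes to C4, the carbon with the ring.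

As drawn, from left to right, this step is a 1,3-dipolar cycloaddition of nitrous oxide to an alkene.

Two bonds form, O8-C7 and N6-C4, and a five-membered ring closes through C7, O8, N9, N6 and C4. As drawn, O8-N9 drops to a single bond, and C7-C4 drops to a single bond as well. In the new ring C7 still carries both methyl groups, and C4 still carries its hydrogen and the ring with the two oxygens.

For the numbers that follow, unless the sentence names something else, read every energy as electronic energy at B3LYP-D3(BJ)/def2-SVP in the gas phase and every barrier as measured from the complex of the two partners. Also, the bond orders are of Wiberg's kind, in the IAO basis.

Take the two pairs that have to join, O8 with C7 and N6 with C4: at 1% of the stretch of the path in which the bonds change, the electronic energy at B3LYP-D3(BJ)/def2-SVP in the gas phase is 15.0 kcal/mol above the complex of the two partners, with O8-C7 at 2.49 Å (bond order 0.05), N6-C4 at 2.45 Å (0.06).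

Where does the transition state lie? The transition state lies at 42% of the stretch of the path in which the bonds change. How high does the path stand there? The calculation gives a barrier of 26.5 kcal/mol at B3LYP-D3(BJ)/def2-SVP in the gas phase, in electronic energy, above the complex of the two partners. Beside it stands a barrier of 30.8 kcal/mol at ωB97M-V/def2-TZVP//B3LYP-D3(BJ)/def2-SVP in the gas phase, in electronic energy, above the complex of the two partners.

How far have the two forming bonds come at the transition state? The two forming bonds have made 38% of their change in bond order at the transition state, on average: by that measure (under 40% early, over 60% late) it is early; where it lies on the way, in per cent of the stretch, is another measure. The path runs in one stage.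

Then look again at O8-C7 and N6-C4, the two bonds that close the ring: at 98% of the stretch of the path in which the bonds change, the electronic energy at B3LYP-D3(BJ)/def2-SVP in the gas phase is 0.4 kcal/mol below the complex of the two partners, with O8-C7 at 1.58 Å (bond order 0.81), N6-C4 at 1.52 Å (0.94). From the point at 98% of that stretch the energy has 4.7 kcal/mol yet to fall to the minimum at the product end of the path. The step has a -5.1 kcal/mol reaction energy at B3LYP-D3(BJ)/def2-SVP in the gas phase, in electronic energy, between the minima at the two ends of the path.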